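I start from the drawing: `C=[C:1](C)[NH2:7].C[C:5](N)=[CH2:9]>>C=[C:1](C)[CH2:9][C:5](C)(N)[NH2:7]`. The forecaster thought of a four-center rearrangement on seeing it.

I fix the names next: partner A is `C=C(C)N`, which bears C1 and N7, and partner B is `C=C(C)N`, which bears C5 and C9. I read the labels one at a time. C9-C1 forms. C5-N7 forms. C1-N7 breaks. C5-C9 drops to a single bond. So N7 leaves C1 and ends on C5, and C9 ends as a methylene between C1 and C5. C5 carries a methyl group and two amino groups in the product. C1 keeps its methyl group and its double bond to the terminal methylene. At the transition state the reacting atoms form a ring of four atoms: C1, N7, C5 and C9.

Now the forecaster's reasoning, in brief. The forecaster judged this kind of transfer to be electronically awkward. It reasoned that N7 would have to stay partly bonded to both C1 and C5 during the transfer. It argued that neither amino group could stabilize developing charge well in this geometry. It expected a barrier of the height that a concerted transfer through a four-atom ring should have. It expected C1-N7 to be stretched past its normal length and still bonding. C9-C1 should be the longer of the two, the forecaster reasoned, since carbon-carbon formation between these two centers would lag. It assumed that bond making and bond breaking would stand at a similar stage. It concluded that the transition state should sit near the middle of the path.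

I commit to an order of questions: the path, the lengths, the bond orders, the energy.

The path comes next. The path runs in one stage, and the saddle point has a single imaginary frequency of 481i cm-1.

I take the breaking bond. The calculation has C1-N7 measuring 1.41 Å at the reactant end of the path and C1-N7 measuring 1.58 Å at the transition state. The forecast of 1.95 Å for C1-N7 came out 0.37 Å too long.

I move to the new carbon-carbon bond. The optimised structure has C9-C1 measuring 1.51 Å at the product end of the path and C9-C1 measuring 1.62 Å at the transition state. The forecast of 2.15 Å for C9-C1 came out 0.53 Å too long.

One bond remains. Here I find C5-N7 measuring 1.47 Å at the product end of the path and C5-N7 measuring 1.97 Å at the transition state. C1-N7 at the transition state, 1.58 Å, is shorter than C5-N7, 1.97 Å.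

How far has each bond come? Charges are IAO charges and bond orders are Wiberg bond orders in the IAO basis, at B3LYP-D3(BJ)/def2-SVP. At the saddle point I read a C9-C1 bond order of 0.86 at the transition state, a C5-N7 bond order of 0.46 and a C1-N7 bond order of 0.79. C9-C1 stands at 84% of its change in bond order, and C5-N7 stands at 47% of its change in bond order. C1-N7 stands at 29% of its change in bond order. The guess that carbon-carbon formation would lag does not hold: C9-C1 has come furthest. Bond making runs ahead of bond breaking, where the forecaster had assumed a similar stage. The three forming and breaking bonds have made 53% of their change in bond order on average. The step has a synchronicity of 0.71 at the transition state. On the position along the path, the blind forecast that the transition state would be central holds: the transition state is central.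

Energy is my last question. Barriers are counted from the complex of the two partners; unless something else is named they are given in electronic energy, in the gas phase, at ωB97M-V/def2-TZVP//B3LYP-D3(BJ)/def2-SVP. I begin with what each partner pays at the saddle point. The electronic distortion energy of partner B at B3LYP-D3(BJ)/def2-SVP in the gas phase, 27.3 kcal/mol, is smaller than that of partner A, 61.5 kcal/mol. Between the partners I note an electronic interaction energy of -30.6 kcal/mol between the two distorted partners at the transition state at B3LYP-D3(BJ)/def2-SVP in the gas phase. The two ends of the path give a reaction energy in electronic energy between the minima at the two ends of the path at ωB97M-V/def2-TZVP//B3LYP-D3(BJ)/def2-SVP in the gas phase that comes to -10.4 kcal/mol.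

Now the height itself. The barrier in electronic energy above the complex of the two partners in the gas phase, always with the saddle point and the minima on both sides as optimised at B3LYP-D3(BJ)/def2-SVP, comes to 66.6 kcal/mol at B3LYP-D3(BJ)/def2-SVP, 68.5 kcal/mol at M06-2X/def2-TZVP and 67.0 kcal/mol at ωB97M-V/def2-TZVP. The blind forecast of 43.0 kcal/mol for the barrier in electronic energy above the complex of the two partners at ωB97M-V/def2-TZVP//B3LYP-D3(BJ)/def2-SVP in the gas phase came out 24.0 kcal/mol too low.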